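The drawn reaction is `O(C)c1ccc(CNS(=O)(c2ccc(cc2)NC(=O)c2ccc(cc2)-[c:4]2[n:2][n:8][c:7](C)[n:6][n:10]2)=O)cc1.[C@@H]12CC[C@@H](C1)[CH:1]=[CH:11]2>>c1c(ccc(c1)S(=O)(NCc1ccc(OC)cc1)=O)NC(c1ccc(cc1)[C@@:4]12[N:10]=[N:6][C@:7](C)([N:8]=[N:2]2)[C@@H:1]2[C@H]3CC[C@@H]([C@@H:11]21)C3)=O`. Read left to right, the step is a cycloaddition of an alkene to a tetrazine, as far as the bicycle that still holds nitrogen.

On the left, the substrate is a long molecule. A methoxy-substituted benzene ring at one end is joined through a methylene group to a sulfonamide nitrogen, then through a second benzene ring and an amide to a third benzene ring. That third ring carries a six-membered ring with four nitrogens and two carbons. C4 is the ring carbon bearing the aryl group, and C7 is the ring carbon bearing the methyl group. The norbornene brings its double bond, C11-C1. On the right, C4-C11 and C7-C1 form as new bonds, and C11-C1 drops to a single bond. C4-N2, C4-N10, N8-C7 and C7-N6 each drop to a single bond, while N2-N8 and N6-N10 each rise to a double bond.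

The forecaster had the structures, the changing bonds, the method and the questions, and no number. The forecaster reasoned that the low-lying empty orbital of the nitrogen ring would make the reaction easy. The forecaster expected the methyl group to slow the step slightly and the amide-bearing aryl ring to help a little. From these points it inferred a single figure for the barrier. The forecaster expected both new bonds to be long at the saddle point. It reasoned that the unsymmetrical ring would make them mildly unequal. It argued that attack at C7 would push electron density toward C4, where the aryl ring could stabilise it. It thought that bonding at C4 would pyramidalise that carbon early and reduce its conjugation with the aryl ring. The forecaster concluded that C7-C1 should run slightly ahead of C4-C11, and it guessed a length for each.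

Geometries and energies were computed with a neural network potential, OrbMol v2. The potential imitates ωB97M-V/def2-TZVPD. A small network trained on like steps at the potential's target DFT level corrected both geometries and energies. The scale is gas-phase electronic energy, from the complex of both partners.

For the height of the step, the computation gives a 15.2 kcal/mol barrier. The blind guess of 14.0 kcal/mol for the barrier came out 1.2 kcal/mol too low. The step as drawn comes with an energy of reaction of -22.0 kcal/mol, between the minima at either end. The barrier counts from a single conformer and arrangement of the partners, and a lower one may exist.

Next, the bonds themselves. The charges and the Wiberg bond orders were taken from GFN2-xTB. The alkene bond shows a bond order of 1.52 for C11-C1 in the transition structure. The ring bonds at the aryl-bearing carbon show a bond order of 1.26 for C4-N2 and a bond order of 1.22 for C4-N10. Those at the methyl-bearing carbon show a bond order of 1.25 for N8-C7 and a bond order of 1.22 for C7-N6. The nitrogen pairs show a bond order of 1.51 for N2-N8 and a bond order of 1.55 for N6-N10. The new bonds carry a bond order of 0.30 for C7-C1 and a bond order of 0.26 for C4-C11.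

As for lengths, the product has C7-C1 of length 1.55 Å at the product end of the path and C4-C11 at 1.56 Å in the path's last minimum. On the methyl side, the saddle point has C7-C1 measuring 2.15 Å at the transition state. The guess of 2.18 Å for C7-C1 ended up 0.03 Å too long. On the aryl side, the optimised structure of the saddle point has C4-C11 at 2.20 Å at the transition state. The guess of 2.26 Å for C4-C11 came out 0.06 Å too long.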